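`CC(C)/[CH:8]=[S+:2]/[O-:4].COC(=O)O[CH:6]=[CH2:9]`

We start with the ring of five atoms in which the bonds change: C8, S2, O4, C6 and C9, drawn as one closed loop on the board. Here is the step as drawn: `CC(C)/[CH:8]=[S+:2]/[O-:4].COC(=O)O[CH:6]=[CH2:9]>>COC(=O)O[C@@H:6]1[O:4][S:2][C@H:8](C(C)C)[CH2:9]1`. The step drawn here, read from left to right, is a 1,3-dipolar cycloaddition of a sulfine (a thiocarbonyl oxide) to an alkene. This sulfine has two forms, and this step starts from the one with the larger group on carbon across from the oxygen; its barrier and reaction energy count from that form alone.

Let us read the left side atom by atom. In the sulfine `CC(C)/[CH:8]=[S+:2]/[O-:4]`, C8 carries a hydrogen and the isopropyl group and is joined by a double bond to S2. S2 bears the positive formal charge, and O4, bonded to S2, bears the negative one. The three-atom unit therefore runs C8, S2, O4, with a carbon at one end and an oxygen at the other.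

The alkene `[CH2:9]=[CH:6]OC(=O)OC` brings the remaining two atoms of the ring. C6 and C9 share the double bond, C6 carries the methoxycarbonyloxy group, and C9 is a methylene end.

Across the ring, C8 meets C9 and O4 meets C6. Two bonds form: C8-C9 and O4-C6. C8-S2 drops to a single bond, and C9-C6 drops to a single bond. In the product `COC(=O)O[C@H:6]1[CH2:9][C@@H:8](C(C)C)[S:2][O:4]1` all five atoms stand in one ring. S2 is bonded to O4 and to C8, C6 carries both O4 and the methoxycarbonyloxy group, and the isopropyl group remains on C8. The transition state of this step is endo, with the methoxycarbonyloxy group as the reference.

Two conventions go on the board now. For the energies, the level is B3LYP-D3(BJ)/def2-SVP in the gas phase, the energies are given in electronic energy and a barrier is counted from the complex of the two partners, unless something else is named. For the bonds, bond orders are Wiberg bond orders in the IAO basis.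

Now we walk the path from the reactant end. Where does the transition state lie, and what do C8-C9 and O4-C6 look like there? Once 43% of the stretch of the path in which the bonds change lies behind, the electronic energy at B3LYP-D3(BJ)/def2-SVP in the gas phase has come to 15.6 kcal/mol above the complex of the two partners; C8-C9 measures 2.15 Å (bond order 0.42), O4-C6 measures 2.27 Å (0.26).

How high is that pass? The calculation gives a barrier of 15.6 kcal/mol at B3LYP-D3(BJ)/def2-SVP in the gas phase, in electronic energy, above the complex of the two partners. Beside it stands a barrier of 22.8 kcal/mol at ωB97M-V/def2-TZVP//B3LYP-D3(BJ)/def2-SVP in the gas phase, in electronic energy, above the complex of the two partners.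

Is this transition state early or late? At the transition state the two forming bonds stand, on average, at 34% of their change in bond order; under 40% counts as early and over 60% as late, so it is early; the per cent of the stretch measures something else, the place on the way. The path has a single stage.

Now we look again at C8-C9 and O4-C6, the two bonds of the new ring. Once 100% of the stretch of the path in which the bonds change lies behind, the electronic energy at B3LYP-D3(BJ)/def2-SVP in the gas phase has come to 31.6 kcal/mol below the complex of the two partners; C8-C9 measures 1.57 Å (bond order 0.99), O4-C6 measures 1.52 Å (0.91). At 100% of that stretch the path is not yet at its end: the energy there lies 9.5 kcal/mol above the minimum at the product end of the path. The step has a -41.1 kcal/mol reaction energy at B3LYP-D3(BJ)/def2-SVP in the gas phase, in electronic energy, between the minima at the two ends of the path. A basis as small as def2-SVP describes oxidised sulfur poorly. This step's reaction energy is better taken from ωB97M-V/def2-TZVP, which on the same geometries gives -35.4 kcal/mol.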